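`Fc1ccc([C+]([CH:7]=[CH2:1])[CH:8]=[CH2:9])cc1>>Fc1ccc(C2=[CH:8][CH2:9][CH2:1][CH+:7]2)cc1`

`CC(C)C[C+]([CH:7]=[CH2:1])[CH:8]=[CH2:9]>>CC(C)CC1=[CH:8][CH2:9][CH2:1][CH+:7]1`

As drawn, from left to right, either reaction is a 4 pi electrocyclic ring closure of a pentadienyl cation.

One change between the two structures: the group on the central carbon of the cation. The 4-fluorophenyl member carries a benzene ring there, with the fluorine para to the point of attachment; the isobutyl member carries an isobutyl group, attached through its methylene carbon. The rest of the two reactants is identical. Each has a five-carbon chain, drawn with the formal positive charge on the central carbon, and that carbon bears the changed group and two vinyl arms. One arm runs from C7 to its terminal methylene carbon C1, the other from C8 to its terminal methylene carbon C9, and each arm is drawn with a double bond. In both reactions the two chain ends join: C1-C9 forms, and no bond breaks. C1-C7 drops to a single bond, and C8-C9 drops to a single bond. The changed group stays on the central carbon, which is bonded to C7 and C8 and stands two bonds away from C1 and from C9. Each product is a five-membered carbon ring. In it, the central carbon keeps the group and is drawn with a double bond to C8, C9 and C1 are methylene carbons, and the formal positive charge stands on C7.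

Each structure is the one optimised at B3LYP-D3(BJ)/def2-SVP, whatever the level of its energy; two barriers that lie 1.0 kcal/mol or less apart count as too close to call; the barriers are given in electronic energy, in the gas phase; either member's barrier starts from the reactant at its lowest located minimum. For the 4-fluorophenyl member the barrier at B3LYP-D3(BJ)/def2-SVP is 14.9 kcal/mol, for the isobutyl member it is 11.3 kcal/mol; the gap is 3.6 kcal/mol, and the lower barrier is the isobutyl member's. The 4-fluorophenyl member comes to a barrier of 15.0 kcal/mol at B3LYP-D3(BJ)/def2-TZVP, the isobutyl member to one of 11.0 kcal/mol: the isobutyl member has the lower barrier, by 4.0 kcal/mol. From B3LYP-D3(BJ)/def2-SVP to B3LYP-D3(BJ)/def2-TZVP the 4-fluorophenyl member's barrier moves by +0.1 kcal/mol and the isobutyl member's by -0.3 kcal/mol; the gap, the isobutyl member's barrier less the 4-fluorophenyl member's, goes from -3.6 kcal/mol to -4.0 kcal/mol: a move of 0.4 kcal/mol. Across 72 counted pairs of 38 reactions in this class, barriers move by 0.2 kcal/mol in the median, gaps by 0.3 kcal/mol, each taken without its sign; in eight of ten pairs the gap moves by 0.7 kcal/mol at most; taken over the 61 pairs whose gap is called at B3LYP-D3(BJ)/def2-SVP: the same order at B3LYP-D3(BJ)/def2-TZVP in 59, the other order in none, too close to call in 2; this pair is one of those counted. Turning to a further pair of the class, the gap at B3LYP-D3(BJ)/def2-SVP stands for the gap at B3LYP-D3(BJ)/def2-TZVP, give or take 0.7 kcal/mol in eight cases of ten; a barrier's own median move, 0.2 kcal/mol, does not exceed a gap's 0.3 kcal/mol; what is counted is what the change of level does to a pair's gap, not the error of either level. This pair's gap moves by 0.4 kcal/mol, within the allowance of 0.7 kcal/mol; and the order stands: the lower barrier is the isobutyl member's at B3LYP-D3(BJ)/def2-SVP and at B3LYP-D3(BJ)/def2-TZVP.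

How often such an estimate holds was counted on some computed cases of the class; for further cases it may hold less often.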